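`FC(F)(F)[CH:8]1[CH:3]=[CH:2][CH:9]=[CH:7]1>>FC(F)(F)[C:8]1=[CH:3][CH:2]=[CH:9][CH2:7]1`

`CC[CH:8]1[CH:3]=[CH:2][CH:9]=[CH:7]1>>CC[C:8]1=[CH:3][CH:2]=[CH:9][CH2:7]1`

As drawn, from left to right, either reaction is a [1,5]-sigmatropic hydrogen shift.

The same ring reacts in both: a cyclopentadiene, five carbon atoms C8, C3, C2, C9 and C7, with double bonds drawn at C3-C2 and C9-C7. C8 is the one saturated ring atom; it bears H8 and is bonded to both C3 and C7. In the trifluoromethyl member and the ethyl member alike, the H8-C8 bond breaks and the H8-C7 bond forms, between neighbouring ring atoms. C8-C3 rises to a double bond, as does C2-C9; C3-C2 drops to a single bond, as does C9-C7. The one group that is changed stands on C8: a trifluoromethyl group in the trifluoromethyl member, an ethyl group in the ethyl member. C8 is thus the atom whose bond to H8 breaks. Each product is a cyclopentadiene with the group on doubly bonded C8 and with the former H8 on C7, now a methylene ring atom.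

The energies in both media rest on the geometries optimised in the gas phase; two barriers that lie 1.0 kcal/mol or less apart count as too close to call; the two barriers have the same kind of zero: the reactant at its lowest located minimum; all barriers here are electronic energies from one level, B3LYP-D3(BJ)/def2-SVP. In the gas phase one finds a barrier of 27.1 kcal/mol for the trifluoromethyl member and of 24.6 kcal/mol for the ethyl member; the gap is 2.5 kcal/mol, and the lower barrier is the ethyl member's. The trifluoromethyl member's barrier stands at 27.0 kcal/mol and the ethyl member's at 24.0 kcal/mol in a conductor-like polarizable continuum model of toluene, a gap of 3.0 kcal/mol with the ethyl member as the lower. The trifluoromethyl member's barrier moves by -0.1 kcal/mol from the gas phase to the conductor-like model of toluene, the ethyl member's by -0.6 kcal/mol; the gap between the two, counted as the ethyl member's barrier less the trifluoromethyl member's, changes from -2.5 kcal/mol to -3.0 kcal/mol, by 0.5 kcal/mol. Across 155 counted pairs of 114 reactions in this class, barriers move by 0.2 kcal/mol in the median, gaps by 0.1 kcal/mol, each taken without its sign; in eight of ten pairs the gap moves by 0.3 kcal/mol at most; 61 of the pairs have a gap that is called in the gas phase: in the conductor-like model of toluene the order is kept in 59 of these, turned round in none and too close to call in 2; this pair is one of those counted. As for a further pair of this class, the estimate of the gap in the conductor-like model of toluene is the gap in the gas phase, to within 0.3 kcal/mol in eight cases of ten; a barrier by itself moves by 0.2 kcal/mol in the median, at least twice as far as a gap (0.1 kcal/mol); these numbers are on the change of medium alone, not on how true the continuum model is. With 0.5 kcal/mol, the move of this pair's gap lies beyond the allowance of 0.3 kcal/mol; the pair's order holds: the ethyl member has the lower barrier in the gas phase and in the conductor-like model of toluene.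

How often such an estimate holds was counted on some computed cases of the class; for further cases it may hold less often.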